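Which groups sit on the reacting atoms, as drawn? The alkene `COC(=O)O[CH:7]=[CH2:5]` carries a methoxycarbonyloxy group on C7, the alkene `C1CC1[CH:7]=[CH2:5]` carries a cyclopropyl group on C7, and C5 bears only hydrogens in both. The partner in both is `COC(=O)C[N+:4](=[CH2:8])[O-:1]`, with O1 and C8 on N4 and an ester group one methylene away from N4. The methoxycarbonyloxy member runs `COC(=O)C[N+:4](=[CH2:8])[O-:1].COC(=O)O[CH:7]=[CH2:5]>>COC(=O)C[N:4]1[CH2:8][CH2:5][C@H:7](OC(=O)OC)[O:1]1`, and the cyclopropyl member runs `COC(=O)C[N+:4](=[CH2:8])[O-:1].C1CC1[CH:7]=[CH2:5]>>COC(=O)C[N:4]1[CH2:8][CH2:5][C@@H:7](C2CC2)[O:1]1`. In each, C8-C5 and O1-C7 form in the same step, closing a ring of five atoms. The one change sits on C7, an atom that gains a bond.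

What can be inferred from that alone? The forecaster reasoned that the oxygen lone pair on C7 would donate into the alkene and place negative charge on C5. It expected that oxygen to stabilise positive charge developing on C7 as O1 approached. A cyclopropyl ring was thought to be a much weaker donor through its bent bonds. The ester near the nitrogen should sharpen the advantage of the more donating partner. The forecaster concluded that the methoxycarbonyloxy member would have the lower barrier, and it guessed a figure for the gap.

Unless something else is named, an energy here is an electronic energy at ωB97M-V/def2-TZVP on geometries from B3LYP-D3(BJ)/def2-SVP in the gas phase and a barrier is counted from the separated molecules. The blind forecast that the methoxycarbonyloxy member would have the lower barrier holds: the barrier in electronic energy above the separated molecules at ωB97M-V/def2-TZVP//B3LYP-D3(BJ)/def2-SVP in the gas phase for the cyclopropyl member, 12.1 kcal/mol, is higher than that for the methoxycarbonyloxy member, 9.9 kcal/mol. On the margin, the blind forecast of 2.0 kcal/mol for the gap by which the methoxycarbonyloxy member would lie below the other, both barriers taken in electronic energy above the separated molecules at ωB97M-V/def2-TZVP//B3LYP-D3(BJ)/def2-SVP in the gas phase, came out 0.2 kcal/mol too small, which counts as a hit.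

What is the effect of the group, stated from one member to the other? The barrier in electronic energy above the separated molecules at ωB97M-V/def2-TZVP//B3LYP-D3(BJ)/def2-SVP in the gas phase of the methoxycarbonyloxy member lies 2.2 kcal/mol below that of the cyclopropyl member. A sceptic will ask whether that figure hangs on the energy method. The geometry's own level has barriers as well: the barrier in electronic energy above the separated molecules at B3LYP-D3(BJ)/def2-SVP in the gas phase for the cyclopropyl member, 5.3 kcal/mol, is higher than that for the methoxycarbonyloxy member, 2.4 kcal/mol.

Now the saddle points, each of them the endo transition state of its member, with the reacting atoms in a ring of five. Where on the path does each stand? The transition state is early in both members. What has to be known next is how each bond looks there. Bond orders are Wiberg bond orders in the IAO basis, at B3LYP-D3(BJ)/def2-SVP.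

The group stands on C7. The bond to ask about next is O1-C7. O1-C7 at the transition state of the methoxycarbonyloxy member, 2.16 Å, is shorter than that bond at the transition state of the cyclopropyl member, 2.23 Å. And what of C8-C5, at the alkene carbon that bears only hydrogens? The optimised structures have 2.13 Å for C8-C5 and 2.23 Å for O1-C7 at the transition state of the cyclopropyl member, and 2.16 Å for C8-C5 and 2.16 Å for O1-C7 at the transition state of the methoxycarbonyloxy member. Do the shares of bond change separate the two members? The two members are about the same in the C8-C5 distance, the share of its change in bond order that C8-C5 has made and the share of its change in bond order that O1-C7 has made, all at the transition state.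

Where does each step end? The reaction energy in electronic energy between the separate, relaxed molecules of the two sides at ωB97M-V/def2-TZVP//B3LYP-D3(BJ)/def2-SVP in the gas phase for the methoxycarbonyloxy member, -44.8 kcal/mol, is lower than that for the cyclopropyl member, -38.1 kcal/mol.

Does the O1-C7 distance go along with the barrier in this pair?

In this pair the lower barrier in electronic energy above the separated molecules at ωB97M-V/def2-TZVP//B3LYP-D3(BJ)/def2-SVP in the gas phase goes with the shorter O1-C7 distance at the transition state.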